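The methoxy member: `CO[C:5]1=[C:2](OC)[CH2:1][C:9](=O)[O:3][CH2:7]1>>CO[C:5]([C:2](OC)=[CH2:1])=[CH2:7].O=[C:9]=[O:3]`. The fluoro member: `CO[C:5]1=[C:2](F)[CH2:1][C:9](=O)[O:3][CH2:7]1>>CO[C:5]([C:2](F)=[CH2:1])=[CH2:7].O=[C:9]=[O:3]`. One class holds both reactions shown: taken from left to right as drawn, either one is a retro-hetero-Diels-Alder loss of carbon dioxide from a 3,6-dihydro-2-pyranone to a diene.

One group is changed: the substituent on C2 is a methoxy group in the methoxy member and a fluoro group in the fluoro member. Each left-hand side holds a single molecule, a six-membered ring with one oxygen among its ring atoms and a carbonyl group. Each right-hand side holds two molecules, an open-chain diene and carbon dioxide. The bond changes are the same for both members. C1-C9 breaks and C7-O3 breaks. C9 and O3 belong to the carbon dioxide on the right, where O3-C9 rises to a double bond. C1, C2, C5 and C7 make up the four-carbon chain of the diene, with C1 and C7 as its methylene ends. C1-C2 rises to a double bond, C5-C7 rises to a double bond, and C2-C5 drops to a single bond. On the left, the changed group sits on C2, an atom of the C2-C5 double bond and the neighbour of C1, one end of the breaking C1-C9. On the right, it sits on C2 as an inner carbon of the diene, on the new C1-C2 double bond.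

A difference of 1.0 kcal/mol or less is too close to call; above that, the lower reaction energy is the more negative or less positive one; reactants and products keep the structures optimised at B3LYP-D3(BJ)/def2-SVP, at whichever level their energy is computed; right-hand side less left-hand side, taken between the separate, relaxed molecules of the two sides: that is either member's reaction energy; the four reaction energies are electronic energies, computed for the gas phase. The methoxy member's reaction energy at B3LYP-D3(BJ)/def2-SVP amounts to -6.0 kcal/mol, the fluoro member's to -4.1 kcal/mol; the two differ by 1.9 kcal/mol, with the methoxy member the lower. For the reaction energy at ωB97M-V/def2-TZVP the calculation returns -7.2 kcal/mol for the methoxy member and -5.3 kcal/mol for the fluoro member; the methoxy member's reaction energy is the lower of the two, by 1.9 kcal/mol. The fluoro member's reaction energy less the methoxy member's equals the energy of an exchange on paper, in which the fluoro member's reaction runs forwards and the methoxy member's backwards. On going from B3LYP-D3(BJ)/def2-SVP to ωB97M-V/def2-TZVP the reaction energy of the methoxy member shifts by -1.2 kcal/mol, the one of the fluoro member by -1.2 kcal/mol; the difference is +1.9 kcal/mol both times: unchanged to the tenth. The count for this class covers 387 pairs built from 306 reactions: a reaction energy shifts by 1.3 kcal/mol in the median, a difference by 0.4 kcal/mol (sizes only); eight in ten differences change by 1.2 kcal/mol at most; a lower member can be named at B3LYP-D3(BJ)/def2-SVP in 285 pairs: at ωB97M-V/def2-TZVP the same member is lower in 254, the other in none, and the call is too close in 31; that count includes this pair. For a pair of the class that was not counted, take the difference at ωB97M-V/def2-TZVP to be its value at B3LYP-D3(BJ)/def2-SVP: within 1.2 kcal/mol of that value eight times out of ten; of the 285 ranked pairs the ranking survives in 254; one reaction energy alone shifts by 1.3 kcal/mol in the median, at least double the 0.4 kcal/mol of a difference; the 1.2 kcal/mol reflects how the differences scatter, not how accurate either level is. In this pair the difference is the same to the tenth at both settings, within the rule's 1.2 kcal/mol; at B3LYP-D3(BJ)/def2-SVP as at ωB97M-V/def2-TZVP, the lower reaction energy belongs to the methoxy member.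

How often such an estimate holds was counted on some computed cases of the class; for further cases it may hold less often.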